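`[H]/N=[C:5](/C)[NH:8][CH2:9][O:4]C`

How high is the barrier of this step, and how much does the number depend on the level of theory?

Start with the ring of four atoms that the reacting atoms form at the saddle point: C5, N8, C9 and O4. The step as drawn is `[H]/N=[C:5](/C)[NH:8][CH2:9][O:4]C>>[NH:8]=[CH2:9].[H]/N=[C:5](/C)[O:4]C`. Read the left side atom by atom. C9 is a methylene carbon that stands between N8 and O4, N8 is joined to C5, and O4 carries a methyl group. C5 also bears a methyl group and a double bond to a nitrogen with one hydrogen, and neither of those is among the bonds that change. Now read the right side. O4 is joined to C5 in one product, and N8 and C9 have left as a small molecule of their own. So C5-O4 is a new bond, N8-C5 breaks and C9-O4 breaks, all three in the same step. C9-N8 rises to a double bond. In effect, the oxygen with its methyl group passes from C9 to C5.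

The saddle point and the minima on both sides were optimised at B3LYP-D3(BJ)/def2-SVP, and each further level in this answer is a single point on those geometries. That leaves three questions. How high does the saddle point stand above the reactant end of the path? What do the two further levels give for the same barrier? And how large is the energy gap between the two ends?

What follows is electronic energy at B3LYP-D3(BJ)/def2-SVP in the gas phase wherever nothing else is named, with each barrier counted from the minimum at the reactant end of the path. For this four-atom saddle point the calculation finds a barrier in electronic energy above the minimum at the reactant end of the path at B3LYP-D3(BJ)/def2-SVP in the gas phase that comes to 72.0 kcal/mol. Next comes a barrier in electronic energy above the minimum at the reactant end of the path at M06-2X/def2-TZVP//B3LYP-D3(BJ)/def2-SVP in the gas phase that comes to 77.1 kcal/mol. The third entry is a barrier in electronic energy above the minimum at the reactant end of the path at ωB97M-V/def2-TZVP//B3LYP-D3(BJ)/def2-SVP in the gas phase that comes to 74.0 kcal/mol.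

The two ends of the path come next, taken in the same order of levels. Here the computed value is a reaction energy in electronic energy between the minima at the two ends of the path at B3LYP-D3(BJ)/def2-SVP in the gas phase that comes to 19.0 kcal/mol. Beside it stands a reaction energy in electronic energy between the minima at the two ends of the path at M06-2X/def2-TZVP//B3LYP-D3(BJ)/def2-SVP in the gas phase that comes to 18.9 kcal/mol. The last of the three is a reaction energy in electronic energy between the minima at the two ends of the path at ωB97M-V/def2-TZVP//B3LYP-D3(BJ)/def2-SVP in the gas phase that comes to 17.6 kcal/mol.

Back to the saddle point, and to the difference each further level makes to the barrier. Set against B3LYP-D3(BJ)/def2-SVP, M06-2X/def2-TZVP//B3LYP-D3(BJ)/def2-SVP raises the barrier, counted from the minimum at the reactant end of the path, by 5.1 kcal/mol, both in electronic energy in the gas phase. Set against B3LYP-D3(BJ)/def2-SVP, ωB97M-V/def2-TZVP//B3LYP-D3(BJ)/def2-SVP raises the barrier, counted from the minimum at the reactant end of the path, by 2.0 kcal/mol, both in electronic energy in the gas phase.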